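Start with the drawing, and look at what sits on the reacting atoms: `FC(F)(F)CC[S@H+:1][SiH2-:6]>>FC(F)(F)CC[S:1][SiH3:6]`. What does S1 carry on the left? It carries H1, Si6 and a chain of two methylene groups ending in a trifluoromethyl group, and it has a positive formal charge. And Si6? It bears two hydrogens beside its bond to S1, and it has a negative formal charge. The step drawn here, read from left to right, is a shift of a hydrogen from sulfur to silicon in the Lewis adduct of a silylene with a single thiol molecule, the second half of the insertion into the S-H bond, computed in the gas phase. Which bonds change, then? You can read them off the labels: the S1-H1 bond breaks and the Si6-H1 bond forms, and S1 and Si6 are neighbours on both sides of the arrow. What is new in the product? Si6 now bears three hydrogens, S1 bears none, and both atoms are formally neutral. Geometries from B3LYP-D3(BJ)/def2-SVP; on them electronic energies in the gas phase, barriers from the reactant at its lowest located minimum. This step's barrier reads 14.7 kcal/mol at B3LYP-D3(BJ)/def2-SVP and 18.6 kcal/mol at ωB97M-V/def2-TZVP, a move by +3.9 kcal/mol. In its class the 141 steps computed alike have a median move of +3.7 kcal/mol; the middle eight tenths reach from +2.9 kcal/mol to +4.8 kcal/mol: this step lies inside that span. On a next step computed alike the B3LYP-D3(BJ)/def2-SVP barrier and the class's median together estimate the barrier that ωB97M-V/def2-TZVP would give, allowance 1.1 kcal/mol: no fewer than eight of ten counted steps lay within the allowance. With nothing added this step's barriers at B3LYP-D3(BJ)/def2-SVP and at ωB97M-V/def2-TZVP lie 3.9 kcal/mol apart; after the median is added the sum, 18.4 kcal/mol, stands 0.2 kcal/mol away, within the allowance. The 141 steps counted include this step.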